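`CC(C)(c1ccccc1)[C:5]#[CH:9].Cl[B:1](Cl)[Cl:8]`

C5-B1 forms, C9-Cl8 forms and B1-Cl8 breaks in `CC(C)(c1ccccc1)[C:5]#[CH:9].Cl[B:1](Cl)[Cl:8]>>CC(C)(c1ccccc1)/[C:5](=[CH:9]/[Cl:8])[B:1](Cl)Cl`. As drawn, from left to right, this step is a haloboration of an alkyne, boron and the halogen adding to one side over four centres.

What are the two molecules? The alkyne is `[CH:9]#[C:5]C(C)(C)c1ccccc1`, a terminal one: C5 and C9 share the triple bond, and C9 carries a single hydrogen. C5 carries a quaternary carbon, which bears two methyl groups and a phenyl ring. The ring stands one carbon away from C5, joined to it through that quaternary carbon.

The partner is boron trichloride, `Cl[B:1](Cl)[Cl:8]`. B1 has three bonds, all of them to chlorine, and the three chlorine atoms are alike as drawn. The label Cl8 marks the one that reacts.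

What happens at each end of the triple bond? Boron attaches at C5, the alkyne carbon with the quaternary carbon on it, and C5-B1 is the new bond there. Chlorine attaches at C9, the alkyne carbon with the hydrogen on it, as C9-Cl8 forms. B1-Cl8 breaks, and C5-C9 drops to a double bond.

What does the product bear? In `CC(C)(/[C:5](=[CH:9]/[Cl:8])[B:1](Cl)Cl)c1ccccc1`, C5 has boron beside the quaternary carbon, and C9 has Cl8 beside its hydrogen. B1 is left with two chlorine atoms. The drawing places B1 and Cl8 on the same side of the new double bond.

The two barriers are taken from the separated molecules; one level serves throughout, B3LYP-D3(BJ)/def2-SVP, for geometries and harmonic frequencies too; free energies are for ideal gases at 1 atm each, 298.15 K; in this class two molecules meet at the saddle point. The Gibbs free energy of activation is the electronic barrier plus the changes in zero-point energy and thermal enthalpy, plus the entropy term, which is minus the temperature times the change in entropy. In free energy the barrier of this step reads 27.1 kcal/mol, in electronic energy 14.0 kcal/mol: they differ by the correction, +13.1 kcal/mol. At the saddle point the two partners travel and tumble as one body; the free motion that is lost shows in the entropy term, +13.0 kcal/mol by itself. 59 steps of the class are counted: their median correction is +12.3 kcal/mol, and four of five run from +10.4 kcal/mol to +13.9 kcal/mol; this step's correction lies inside that range. With 12.3 kcal/mol added, the electronic barrier met the barrier in free energy within 1.9 kcal/mol in at least four of five counted steps; the same serves for a further step of the class. 14.0 kcal/mol plus 12.3 kcal/mol makes 26.3 kcal/mol; computed: 27.1 kcal/mol; the gap, 0.8 kcal/mol, lies inside the margin.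

How often such an estimate holds was counted on some computed cases of the class; for further cases it may hold less often.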